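`C[C@@H:6]1[O:7][C:4](=O)[CH2:5]1`

Let us start with the bonds. C5-C4 breaks and C6-O7 breaks; those are the only two bonds that are lost. What remains of the ring becomes two molecules: C6-C5 rises to a double bond, and C4-O7 rises to a double bond.

We write the reactant as `C[C@@H:6]1[O:7][C:4](=O)[CH2:5]1`. Going round the ring we meet C6, which carries the methyl group, then O7, then the carbonyl carbon C4, then the methylene carbon C5, and we are back at C6. The two bonds that break lie opposite each other in this ring, so the molecule falls into an alkene, `C[CH:6]=[CH2:5]`, and a triatomic, `O=[C:4]=[O:7]`. At the saddle point the reacting atoms form a ring of four atoms, namely C4, C5, C6 and O7.

The saddle point and the minima on both sides of it are optimised at B3LYP-D3(BJ)/def2-SVP. Every other level on our board is a single point on those geometries. That leaves us with plain questions. How high is the climb at the level that found the geometries? What does each of the other levels make of the same climb? What do they make of the energy of the whole step? And how does the barrier move when we leave the level of the geometries?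

Before any energy goes on the board we fix the convention: what follows is electronic energy at B3LYP-D3(BJ)/def2-SVP in the gas phase wherever nothing else is named, with each barrier counted from the minimum at the reactant end of the path.

For the climb out of the ring, the calculation gives a barrier of 37.1 kcal/mol in electronic energy above the minimum at the reactant end of the path at B3LYP-D3(BJ)/def2-SVP in the gas phase. We go down the board one functional after another. In the next line the calculation gives a barrier of 37.7 kcal/mol in electronic energy above the minimum at the reactant end of the path at B3LYP/def2-SVP//B3LYP-D3(BJ)/def2-SVP in the gas phase. Next on the board, the calculation gives a barrier of 42.3 kcal/mol in electronic energy above the minimum at the reactant end of the path at M06-2X/def2-TZVP//B3LYP-D3(BJ)/def2-SVP in the gas phase. The remaining functional yields a barrier of 41.3 kcal/mol in electronic energy above the minimum at the reactant end of the path at ωB97M-V/def2-TZVP//B3LYP-D3(BJ)/def2-SVP in the gas phase.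

Now the energy of the step from end to end, in the same order. To begin, the calculation gives a reaction energy of -11.3 kcal/mol in electronic energy between the minima at the two ends of the path at B3LYP-D3(BJ)/def2-SVP in the gas phase. Then comes a reaction energy of -11.9 kcal/mol in electronic energy between the minima at the two ends of the path at B3LYP/def2-SVP//B3LYP-D3(BJ)/def2-SVP in the gas phase. After that the calculation gives a reaction energy of -10.3 kcal/mol in electronic energy between the minima at the two ends of the path at M06-2X/def2-TZVP//B3LYP-D3(BJ)/def2-SVP in the gas phase. The list closes with a reaction energy of -9.3 kcal/mol in electronic energy between the minima at the two ends of the path at ωB97M-V/def2-TZVP//B3LYP-D3(BJ)/def2-SVP in the gas phase.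

Only now do we set the barriers against the one we started from. As for the dispersion term, at B3LYP-D3(BJ)/def2-SVP, in electronic energy, the D3(BJ) dispersion term moves the barrier, counted from the minimum at the reactant end of the path, by 0.6 kcal/mol, which counts as about the same. For the next functional, going from B3LYP-D3(BJ)/def2-SVP to M06-2X/def2-TZVP//B3LYP-D3(BJ)/def2-SVP, in electronic energy in the gas phase, raises the barrier, counted from the minimum at the reactant end of the path, by 5.2 kcal/mol. And for the one after it, going from B3LYP-D3(BJ)/def2-SVP to ωB97M-V/def2-TZVP//B3LYP-D3(BJ)/def2-SVP, in electronic energy in the gas phase, raises the barrier, counted from the minimum at the reactant end of the path, by 4.2 kcal/mol.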